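Student: How high is the barrier when the imine `[H]/N=C\C` hands two hydrogen atoms to the alkene `C=C(C)C`, and what does the saddle point look like?

Tutor: Let us begin with what a forecaster could see, and what was hidden. The forecaster had the drawn structures, the list of bonds that change, and the method that was going to be used. It had seen no number of the calculation.

The drawn reaction is `[H]/N=[CH:5]\[CH3:4].C[C:2](C)=[CH2:6]>>N=[C:5]=[CH2:4].C[CH:2](C)[CH3:6]`. In the reactants H5 sits on the imine carbon C5, and H4 sits on the methyl carbon C4 next to it. In the products both hydrogens belong to the other molecule. C5-H5 breaks and C4-H4 breaks. C2-H5 forms at the alkene carbon that carries two methyl groups, and C6-H4 forms at the methylene carbon. C4-C5 rises to a double bond, and C2-C6 drops to a single bond. The products are `[CH2:4]=[C:5]=N` and `C[CH:2](C)[CH3:6]`. The six reacting atoms, C4, H4, C6, C2, H5 and C5, make up a ring at the transition state.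

Now the forecast. The forecaster reasoned that two carbon-hydrogen bonds would have to be stretched while the new ones were only partly made. It expected this to be costly. The forecaster thought that the two methyl groups on C2 and the nitrogen lone pair would help somewhat, and it reasoned that this help would not be enough to change its estimate of the barrier. The forecaster judged that making the cumulated product should cost more than saturating the alkene gives back. It expected, for that reason, a late transition state. The forecaster pictured C4-H4 as a stretched breaking bond and expected C2-H5 to be the shorter of these two.

What does the calculation say about the geometry? The saddle point shows lengths of 1.40 Å for C2-H5 and 1.30 Å for C6-H4 and 1.30 Å for C5-H5 and 1.51 Å for C4-H4 at the transition state. Lengths alone do not say how much of each bond is present. A word on definitions for that: charges are IAO charges and bond orders are Wiberg bond orders in the IAO basis, at B3LYP-D3(BJ)/def2-SVP on the data set's geometries. On how far the breaking bonds have come: C5-H5 stands at 45% of its change in bond order at the transition state, and C4-H4 stands at 60% of its change in bond order. For the forming bonds, C2-H5 stands at 44% of its change in bond order, and C6-H4 stands at 58% of its change in bond order. Over the whole set, the four forming and breaking bonds have made 52% of their change in bond order on average.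

Then the energies, and a convention for them: unless something else is named, an energy here is an electronic energy at B3LYP-D3/TZVP in the gas phase, and a barrier is counted from the separate reactants, each as the data set optimised it on its own. The energies are the RGD1 data set's own, at B3LYP-D3/TZVP; the set assigned the saddle point to this reaction with a trained classifier and reports no path followed from it at a DFT level; bond orders and charges are ours, at B3LYP-D3(BJ)/def2-SVP on the data set's geometries. For the forward direction the calculation gives a barrier of 59.5 kcal/mol in electronic energy at B3LYP-D3/TZVP in the gas phase (above the separate reactants, each as the data set optimised it on its own). Between the two sides it gives a reaction energy of 4.3 kcal/mol in electronic energy at B3LYP-D3/TZVP in the gas phase (between the molecules of the two sides, each as the data set optimised it on its own). For the back reaction it gives a 55.2 kcal/mol reverse barrier in electronic energy at B3LYP-D3/TZVP in the gas phase (above the separate products, each as the data set optimised it on its own).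

Now the verdicts, item by item. On the height of the barrier: the blind forecast of 58.0 kcal/mol for the barrier in electronic energy at B3LYP-D3/TZVP in the gas phase (above the separate reactants, each as the data set optimised it on its own) came out 1.5 kcal/mol too low, which counts as a hit. On the place of the saddle point between the two sides: the blind forecast that the transition state would be late does not hold: this is a central transition state. On the new bond at the carbon with two methyl groups: the blind forecast of 1.38 Å for C2-H5 at the transition state came out 0.02 Å too short, which counts as a hit. On the bond that the methyl carbon gives up: the forecast of 1.48 Å for C4-H4 came out 0.03 Å too short, which counts as a hit.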